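The hydroxymethyl member: `CC/[CH:4]=[N+:3](/C)[CH2-:8].OC[C:2]#[CH:9]>>CC[C@H:4]1[N:3](C)[CH2:8][CH:9]=[C:2]1CO`

The methoxy member: `CC/[CH:4]=[N+:3](/C)[CH2-:8].CO[C:2]#[CH:9]>>CC[C@H:4]1[N:3](C)[CH2:8][CH:9]=[C:2]1OC`

Taken from left to right as drawn, the one reaction is a 1,3-dipolar cycloaddition of an azomethine ylide to an alkyne and so is the other.

Both reactions start from the same ylide on the left-hand side: C4 carries an ethyl group and a double bond to N3, N3 carries a methyl group and a formal positive charge, and C8 is a methylene end with a formal negative charge. Its partner in both is a terminal alkyne, with a triple bond between C2 and C9 and a hydrogen on C9. On the right-hand side of each stands one molecule, a ring of five atoms: N3, C4, C2, C9 and C8. Two bonds are new there, C4-C2 and C8-C9. No bond is lost outright: C4-N3 drops to a single bond, C2-C9 is a double bond on the right-hand side, and the formal charges on N3 and C8 are gone. The one change of group lies on C2. In the hydroxymethyl member C2 carries a hydroxymethyl group, bonded through its carbon, with its oxygen on that carbon. In the methoxy member C2 carries a methoxy group, bonded through its oxygen. Each group stands on C2 on both sides, on the alkyne on the left and on the ring's double bond on the right.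

A reaction energy is, for both members, the difference between the separate, relaxed molecules of the two sides, left-hand side subtracted from right-hand side; lower means further towards the negative; at 1.0 kcal/mol or less apart, two reaction energies are too close to call; neither the level nor the medium changes: each number is a reaction energy at B3LYP-D3(BJ)/def2-SVP in the gas phase; reactants and products keep the structures optimised at B3LYP-D3(BJ)/def2-SVP, where their harmonic frequencies are computed as well; in the free energies the temperature is 298.15 K and each molecule is an ideal gas at 1 atm; both reactions join two molecules into one; the entropy lost with the free motion of two molecules enters only the free energy, with a plus sign.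

For the reaction energy in electronic energy the calculation returns -87.5 kcal/mol for the hydroxymethyl member and -96.1 kcal/mol for the methoxy member: the methoxy member is lower in reaction energy by 8.6 kcal/mol.

The reaction energies in free energy are -67.8 kcal/mol (the hydroxymethyl member) and -76.2 kcal/mol (the methoxy member); the difference comes to 8.4 kcal/mol, and the lower value belongs to the methoxy member.

Subtracting the hydroxymethyl member's reaction energy from the methoxy member's gives the energy of a formal exchange: the methoxy member's reaction forwards, the hydroxymethyl member's backwards.

Between electronic energy and free energy the shifts in reaction energy are +19.7 kcal/mol for the hydroxymethyl member, +19.9 kcal/mol for the methoxy member; with its sign, the difference is -8.6 kcal/mol before and -8.4 kcal/mol after the change, 0.2 kcal/mol apart.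

The count for this class covers 545 pairs built from 374 reactions: a pair's difference changes by a median of 0.7 kcal/mol, against 17.7 kcal/mol for a reaction energy alone, both as sizes; in eight pairs out of ten the change is 1.6 kcal/mol or less; 468 pairs can be ranked in electronic energy, and in free energy the ranking is unchanged in 429, reversed in none and lost, as too close, in 39; that count includes this pair.

In the case of one more pair from this class, the difference in electronic energy is kept as the estimate in free energy, with 1.6 kcal/mol either way covering eight cases out of ten; the ranking is kept in 429 of 468 ranked pairs; single reaction energies are shifted at least twice as much, 17.7 kcal/mol against 0.7 kcal/mol in the median; the counts compare one setting with the other and give no verdict on the harmonic treatment.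

This pair: a change of 0.2 kcal/mol in the difference, within the 1.6 kcal/mol that covers eight pairs in ten; and the methoxy member keeps the lower reaction energy from electronic energy to free energy.

How often such an estimate holds was counted on some computed cases of the class; for further cases it may hold less often.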